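Notes to self on `C[C:5]1=[CH:7]C[C:4](O)=[CH:8]C1>>C[C@:5]12C[C@H:8]1[C@@:4]1(O)C[C@H:7]12`. Start with what sits where in `C[C:5]1=[CH:7]C[C:4](O)=[CH:8]C1`. The reactant is a six-membered ring with two double bonds, C5-C7 and C4-C8. C5 carries a methyl group, C4 carries a hydroxyl group, and C7 and C8 each carry one hydrogen. A methylene group links C7 to C4, and a second methylene group links C8 to C5, so the two double bonds lie across the ring from each other.

In the product `C[C@:5]12C[C@H:8]1[C@@:4]1(O)C[C@H:7]12` two bonds are new: C4-C7 forms and C5-C8 forms. C4-C8 drops to a single bond, and C5-C7 drops to a single bond. Each new bond spans a methylene bridge, so each one closes a three-membered ring, and C4, C7, C5 and C8 end up joined in a four-membered ring in the product. At the saddle point the reacting atoms form a ring of four atoms.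

Geometries: the saddle point and the minima on both sides of it were optimised at B3LYP-D3(BJ)/def2-SVP in the gas phase. Every other level is a single point on those structures.

Open questions for this one saddle point: how high is the barrier, and what does going from the geometry's own level to each other level do to it?

Convention to fix before any energy: what follows is electronic energy at B3LYP-D3(BJ)/def2-SVP in the gas phase wherever nothing else is named, with each barrier counted from the minimum at the reactant end of the path.

Shifts come before the barriers, and I take the levels by name, the small basis set and then the two with the triple-zeta basis set. Dropping the dispersion term comes at the start: set against B3LYP-D3(BJ)/def2-SVP, B3LYP/def2-SVP//B3LYP-D3(BJ)/def2-SVP moves the barrier, counted from the minimum at the reactant end of the path, by 0.4 kcal/mol, which counts as about the same, both in electronic energy in the gas phase. Next level: set against B3LYP-D3(BJ)/def2-SVP, M06-2X/def2-TZVP//B3LYP-D3(BJ)/def2-SVP lowers the barrier, counted from the minimum at the reactant end of the path, by 3.5 kcal/mol, both in electronic energy in the gas phase. Then the remaining one: set against B3LYP-D3(BJ)/def2-SVP, ωB97M-V/def2-TZVP//B3LYP-D3(BJ)/def2-SVP lowers the barrier, counted from the minimum at the reactant end of the path, by 4.0 kcal/mol, both in electronic energy in the gas phase.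

Now the barriers themselves, same order of levels: with the saddle point and the minima on both sides kept as optimised at B3LYP-D3(BJ)/def2-SVP, the barrier in electronic energy above the minimum at the reactant end of the path in the gas phase comes to 92.7 kcal/mol at B3LYP-D3(BJ)/def2-SVP, 93.1 kcal/mol at B3LYP/def2-SVP, 89.2 kcal/mol at M06-2X/def2-TZVP and 88.7 kcal/mol at ωB97M-V/def2-TZVP.

Reaction energies get their own paragraph. At the geometry's own level the calculation finds a reaction energy in electronic energy between the minima at the two ends of the path at B3LYP-D3(BJ)/def2-SVP in the gas phase that comes to 65.4 kcal/mol. The single points then give a reaction energy in electronic energy between the minima at the two ends of the path at B3LYP/def2-SVP//B3LYP-D3(BJ)/def2-SVP in the gas phase that comes to 64.6 kcal/mol. Next comes a reaction energy in electronic energy between the minima at the two ends of the path at M06-2X/def2-TZVP//B3LYP-D3(BJ)/def2-SVP in the gas phase that comes to 58.9 kcal/mol. To close the set there is a reaction energy in electronic energy between the minima at the two ends of the path at ωB97M-V/def2-TZVP//B3LYP-D3(BJ)/def2-SVP in the gas phase that comes to 60.8 kcal/mol.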